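Start with the groups on and next to the reacting atoms, and read them off the drawing: `CC(=O)c1ccc([C:9](=[O:7])[CH:1]=[C:3]=[O:10])cc1.C[C:6]#[CH:2]>>CC(=O)c1ccc(-[c:9]2[o:7][c:6](C)[cH:2][c:3](=[O:10])[cH:1]2)cc1`. The step drawn here, read from left to right, is a [4+2] cycloaddition of an alpha-oxoketene with an alkyne to a 4H-pyran-4-one. What is the oxoketene, `CC(=O)c1ccc([C:9](=[O:7])[CH:1]=[C:3]=[O:10])cc1`? Its chain runs from a benzene ring to C9, which carries O7 as a carbonyl oxygen, then to C1, which carries one hydrogen, and on to C3, the ketene carbon, double-bonded to both C1 and O10. The benzene ring also holds an acetyl group para to C9. And the alkyne, `[CH:2]#[C:6]C`? That is propyne: C6 carries a methyl group, C2 carries a hydrogen, and a triple bond joins the two. Which atoms meet? O7 meets C6, and C3 meets C2, so two bonds form, O7-C6 and C3-C2. What happens to the bonds between them? O7-C9 drops to a single bond, and so does C1-C3. C9-C1 rises to a double bond, and C6-C2 drops to a double bond. Now count the ring of the product, `CC(=O)c1ccc(-[c:9]2[cH:1][c:3](=[O:10])[cH:2][c:6](C)[o:7]2)cc1`: it has six atoms, namely O7, C9, C1, C3, C2 and C6. On that ring, C9 bears the acetyl-substituted benzene ring, C6 bears the methyl group, and C3 bears O10 as a carbonyl oxygen. Every barrier is taken from the separated molecules; nothing was optimised in a solvent model: the gas-phase geometries are kept, and the energy in such a model is computed on them as they are; the level is B3LYP-D3(BJ)/def2-SVP throughout, and the kind of energy is electronic. In the gas phase this step's barrier is 12.0 kcal/mol; in a conductor-like polarizable continuum model of toluene it is 13.2 kcal/mol; the shift with the change of medium is +1.2 kcal/mol. In the class as counted, 277 steps, the same change of medium shifts the barrier by +1.4 kcal/mol in the median, and by +0.8 kcal/mol to +1.8 kcal/mol in eight of ten; this step, itself counted, lies within that span. Should a further step of the class come up, to get the barrier in the conductor-like model of toluene, add 1.4 kcal/mol to the one in the gas phase, plus or minus 0.6 kcal/mol (so far does the span reach from its median); no error of a continuum model is in that margin, only the spread of the shift. Carried out on this step, the rule gives 12.0 kcal/mol plus 1.4 kcal/mol, that is 13.4 kcal/mol; the barrier computed in the conductor-like model of toluene is 13.2 kcal/mol, so that 0.2 kcal/mol lies between the two, inside the margin; the barrier in the gas phase, left as it is, lies 1.2 kcal/mol from the value computed in the conductor-like model of toluene. With the geometries unchanged, a better level, ωB97M-V/def2-TZVP, gives this step a gas-phase barrier of 19.6 kcal/mol.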